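I start with the drawing: `COC(=O)[C:4]1=[CH:5]C[CH:3]=[CH:9]1.FC(F)C[CH:2]=[O:7]>>COC(=O)[C:4]1=[CH:9][C@H:3]2C[C@@H:5]1[C@H:2](CC(F)F)[O:7]2`. C4 carries the ester group and stands in a five-membered ring, bonded to C5 and C9. C5 and C3 are the two ends of the diene, and a methylene links them on the far side of the ring. So the ester group stands right next to C5. C2 is the aldehyde carbon, doubly bonded to O7. It also carries a methylene, and that methylene carries a carbon with two fluorines.

The step drawn here, read from left to right, is a hetero-Diels-Alder reaction of a diene with a heterodienophile.

Now the bonds. Two bonds form: C5-C2 and C3-O7. I read the rest off the product. C4-C9 rises to a double bond. C5-C4 drops to a single bond. C9-C3 drops to a single bond. C2-O7 drops to a single bond. The transition state is exo, and at the saddle point the reacting atoms form a ring of six atoms.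

I pin down the geometry next. The saddle point and the minima on both sides were optimised at B3LYP-D3(BJ)/def2-SVP. Every other level is a single point on those geometries. Two questions stay open. How high is the barrier at each level? How far does each barrier lie from the one at the geometry's own level?

Here the level is B3LYP-D3(BJ)/def2-SVP in the gas phase, energies are told in electronic energy and a barrier is measured from the separated molecules, save where something else is named. I begin with a barrier of 16.7 kcal/mol in electronic energy above the separated molecules at B3LYP-D3(BJ)/def2-SVP in the gas phase. Now the single points, one functional after another, then one basis set after another. One single point gives a barrier of 22.7 kcal/mol in electronic energy above the separated molecules at B3LYP/6-31G(d)//B3LYP-D3(BJ)/def2-SVP in the gas phase. The next gives a barrier of 18.3 kcal/mol in electronic energy above the separated molecules at M06-2X/6-31G(d)//B3LYP-D3(BJ)/def2-SVP in the gas phase. The remaining one gives a barrier of 21.6 kcal/mol in electronic energy above the separated molecules at M06-2X/def2-TZVP//B3LYP-D3(BJ)/def2-SVP in the gas phase.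

Now the two ends of the step. I take the levels in the same order. The calculation starts here with a reaction energy that comes to -12.4 kcal/mol in electronic energy between the separate, relaxed molecules of the two sides at B3LYP-D3(BJ)/def2-SVP in the gas phase. The next single point brings a reaction energy that comes to -6.5 kcal/mol in electronic energy between the separate, relaxed molecules of the two sides at B3LYP/6-31G(d)//B3LYP-D3(BJ)/def2-SVP in the gas phase. Then comes a reaction energy that comes to -18.7 kcal/mol in electronic energy between the separate, relaxed molecules of the two sides at M06-2X/6-31G(d)//B3LYP-D3(BJ)/def2-SVP in the gas phase. The remaining one brings a reaction energy that comes to -13.2 kcal/mol in electronic energy between the separate, relaxed molecules of the two sides at M06-2X/def2-TZVP//B3LYP-D3(BJ)/def2-SVP in the gas phase.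

Back to the barrier, and to my second question, level by level. Taking the same order again, from B3LYP-D3(BJ)/def2-SVP to B3LYP/6-31G(d)//B3LYP-D3(BJ)/def2-SVP the barrier, counted from the separated molecules, rises by 6.0 kcal/mol; both barriers are in electronic energy in the gas phase. Next, from B3LYP-D3(BJ)/def2-SVP to M06-2X/6-31G(d)//B3LYP-D3(BJ)/def2-SVP the barrier, counted from the separated molecules, rises by 1.6 kcal/mol; both barriers are in electronic energy in the gas phase. Finally, from B3LYP-D3(BJ)/def2-SVP to M06-2X/def2-TZVP//B3LYP-D3(BJ)/def2-SVP the barrier, counted from the separated molecules, rises by 4.9 kcal/mol; both barriers are in electronic energy in the gas phase.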